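The groups at the reacting atoms can be read off the reaction as drawn: `O=c1o[cH:6][cH:5][cH:8][cH:2]1.CCOC(=O)/[CH:4]=[CH:1]/C>>CCOC(=O)[C@H:4]1[C@H:6]2OC(=O)[C@H:2]([CH:8]=[CH:5]2)[C@@H:1]1C`.

As drawn, from left to right, this step is a Diels-Alder reaction of a 2-pyrone with an alkene.

Which atoms of the pyrone take part? Its six-membered ring holds one oxygen and a carbonyl carbon, both unlabelled, and the four labelled carbons C6, C5, C8 and C2 in a row, each with one hydrogen. C6 is bonded to the ring oxygen. C2 is bonded to the carbonyl carbon. C5 and C8 lie between them and carry nothing beyond their hydrogens.

What sits on the alkene? Its two carbons, C4 and C1, each bear one hydrogen. C4 carries the ethyl ester group, attached through the ester's carbonyl carbon. C1 carries a methyl group. The two groups stand on opposite sides of the double bond as drawn.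

Which atoms become bonded? Two bonds form, and both join the pyrone to the alkene. C2-C1 is a new bond: the carbon next to the ring carbonyl joins the methyl-bearing carbon. C6-C4 is a new bond: the carbon next to the ring oxygen joins the ester-bearing carbon.

What happens to the bonds already there? Read with localised double bonds, the pyrone ring has them at C2-C8 and C5-C6, with a single bond at C8-C5. C2-C8 drops to a single bond, C5-C6 drops to a single bond, and C8-C5 rises to a double bond. C1-C4, the double bond of the alkene, drops to a single bond.

What is new in the product? A six-membered carbon ring runs through C1, C2, C8, C5, C6 and C4. The ring oxygen and the carbonyl carbon now form a lactone bridge between C2 and C6, which are the bridgeheads of one bicyclic molecule.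

Both barriers count from the separated molecules, at B3LYP-D3(BJ)/def2-SVP, with geometries and harmonic frequencies of that level, as ideal gases at 298.15 K and 1 atm each; in this class two molecules meet at the saddle point.

A Gibbs free energy of activation adds to the electronic barrier the changes in zero-point energy, thermal enthalpy and, times minus the temperature, entropy.

The barrier goes from 13.8 kcal/mol in electronic energy to 29.9 kcal/mol in free energy: by +16.1 kcal/mol.

Two molecules become one unit at the saddle point, so free motion turns into vibration: the entropy term alone comes to +15.3 kcal/mol.

In the 34 reactions counted for this class the median correction is +15.5 kcal/mol, four in five from +14.8 kcal/mol to +16.1 kcal/mol; here it lies at the upper end of that range.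

Adding 15.5 kcal/mol to the electronic barrier of each of these reactions gave the one in free energy to within 0.7 kcal/mol in at least four cases in five: the margin to keep.

13.8 kcal/mol plus 15.5 kcal/mol makes 29.3 kcal/mol; computed: 29.9 kcal/mol; the gap, 0.6 kcal/mol, lies inside the margin.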